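Look at the groups on the reacting atoms in `C1CC[CH:1]=[C:6]([CH:5]=[CH2:7])C1.N#C[C:8]#[CH:3]>>N#C[C:8]1=[CH:3][CH2:7][CH:5]=[C:6]2CCCC[C@H:1]21`. On the small partner, C8 carries the cyano group and C3 carries only a hydrogen. On the other partner, C7 is the methylene end of the vinyl group, C5 is the carbon next to it, and C6 joins that vinyl group to the six-membered ring. C1 is the ring carbon double-bonded to C6, and it carries one hydrogen.

What has to happen? Two bonds form, C7-C3 and C1-C8. C5-C6 rises to a double bond, while C7-C5 and C6-C1 each drop to a single bond. C3-C8 is drawn triple on the left and double on the right. The atoms C1, C6, C5, C7, C3 and C8 close a new six-membered ring in the product. The step drawn here, read from left to right, is a Diels-Alder reaction with an alkyne as the dienophile.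

The saddle point and the minima on both sides were optimised at B3LYP-D3(BJ)/def2-SVP in gas phase, and every other level here is a single point on those geometries. At the saddle point the reacting atoms form a ring of six atoms. So what is open? How high is the barrier, what does each change of level do to it, and what becomes of the reaction energy?

What follows is electronic energy at B3LYP-D3(BJ)/def2-SVP in the gas phase, with each barrier counted from the separated molecules, wherever nothing else is named. Start with the level that keeps the basis set. Set against B3LYP-D3(BJ)/def2-SVP, B3LYP/def2-SVP//B3LYP-D3(BJ)/def2-SVP raises the barrier, counted from the separated molecules, by 8.3 kcal/mol; both barriers are in electronic energy in the gas phase. What about a change of basis set alone? There are two cases. In the first, set against B3LYP-D3(BJ)/def2-SVP, B3LYP-D3(BJ)/6-31G(d)//B3LYP-D3(BJ)/def2-SVP lowers the barrier, counted from the separated molecules, by 1.2 kcal/mol; both barriers are in electronic energy in the gas phase. In the second, set against B3LYP-D3(BJ)/def2-SVP, B3LYP-D3(BJ)/def2-TZVP//B3LYP-D3(BJ)/def2-SVP raises the barrier, counted from the separated molecules, by 2.8 kcal/mol; both barriers are in electronic energy in the gas phase. Now you swap the functional and keep the basis set. Set against B3LYP-D3(BJ)/def2-SVP, PBE0-D3(BJ)/def2-SVP//B3LYP-D3(BJ)/def2-SVP lowers the barrier, counted from the separated molecules, by 1.6 kcal/mol; both barriers are in electronic energy in the gas phase. The last level differs in both functional and basis set. Set against B3LYP-D3(BJ)/def2-SVP, ωB97X-D/6-311+G(d,p)//B3LYP-D3(BJ)/def2-SVP raises the barrier, counted from the separated molecules, by 6.4 kcal/mol; both barriers are in electronic energy in the gas phase.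

And the barriers themselves, in that same order? Keeping the structures of the saddle point and of the minima on both sides as B3LYP-D3(BJ)/def2-SVP gave them, the barrier in electronic energy above the separated molecules in the gas phase is 9.6 kcal/mol at B3LYP-D3(BJ)/def2-SVP, 17.9 kcal/mol at B3LYP/def2-SVP, 8.4 kcal/mol at B3LYP-D3(BJ)/6-31G(d), 12.4 kcal/mol at B3LYP-D3(BJ)/def2-TZVP, 8.0 kcal/mol at PBE0-D3(BJ)/def2-SVP and 16.0 kcal/mol at ωB97X-D/6-311+G(d,p).

Now the reaction energies, level by level in the same order. The geometry's own level gives a -68.5 kcal/mol reaction energy at B3LYP-D3(BJ)/def2-SVP in the gas phase, in electronic energy, between the separate, relaxed molecules of the two sides. Next comes a -60.8 kcal/mol reaction energy at B3LYP/def2-SVP//B3LYP-D3(BJ)/def2-SVP in the gas phase, in electronic energy, between the separate, relaxed molecules of the two sides. The two changes of basis set give a -69.3 kcal/mol reaction energy at B3LYP-D3(BJ)/6-31G(d)//B3LYP-D3(BJ)/def2-SVP in the gas phase, in electronic energy, between the separate, relaxed molecules of the two sides and a -62.1 kcal/mol reaction energy at B3LYP-D3(BJ)/def2-TZVP//B3LYP-D3(BJ)/def2-SVP in the gas phase, in electronic energy, between the separate, relaxed molecules of the two sides. The change of functional gives a -78.8 kcal/mol reaction energy at PBE0-D3(BJ)/def2-SVP//B3LYP-D3(BJ)/def2-SVP in the gas phase, in electronic energy, between the separate, relaxed molecules of the two sides. The last level gives a -70.0 kcal/mol reaction energy at ωB97X-D/6-311+G(d,p)//B3LYP-D3(BJ)/def2-SVP in the gas phase, in electronic energy, between the separate, relaxed molecules of the two sides.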